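Take the groups at the reacting atoms, as you can read them off this drawing: `N#CC[C:2](CC#N)=[S+:8][O-:5].C[C:6]#[C:1]C=O>>C[C:6]1=[C:1](C=O)[C:2](CC#N)(CC#N)[S:8][O:5]1`. The step drawn here, read from left to right, is a 1,3-dipolar cycloaddition of a sulfine (a thiocarbonyl oxide) to an alkyne. What sits on the carbon of the sulfine? C2 carries two identical cyanomethyl groups, and each arm reaches C2 through a methylene carbon that bears a cyano group. C2 is double-bonded to S8, and S8 carries O5 through a single bond. The drawing puts a formal positive charge on S8 and a formal negative charge on O5. And the other molecule? It is a chain of four carbons with a triple bond between C1 and C6. C6 bears a methyl group and C1 bears a formyl group, so the two alkyne carbons carry different groups, and the labels tell you which way round the partners meet. Which bonds must form? Two: C2-C1 and O5-C6. The sulfine carbon therefore bonds to the alkyne carbon with the formyl group, and the oxygen bonds to the alkyne carbon with the methyl group. At the saddle point the reacting atoms form a ring of five atoms. C2-S8 drops to a single bond, and C1-C6 drops to a double bond. What is new in the product? It has a neutral ring of five atoms, closed by the two new bonds. C2 now bears its two cyanomethyl groups, S8 and C1. C1 keeps its formyl group, and C6 holds its methyl group and O5, while O5 links C6 to S8.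

Both barriers are electronic energies in the gas phase, counted from the separated molecules, on geometries from B3LYP-D3(BJ)/def2-SVP. +11.4 kcal/mol: by so much this step's barrier moves from B3LYP-D3(BJ)/def2-SVP, 6.9 kcal/mol, to ωB97M-V/def2-TZVP, 18.3 kcal/mol. The class's own record, 511 steps computed alike: a median move of +10.6 kcal/mol, eight of ten from +9.5 kcal/mol to +11.7 kcal/mol: this step lies inside that span. Add the class's median to a barrier at B3LYP-D3(BJ)/def2-SVP: in eight of ten or more of these steps the sum lay within 1.1 kcal/mol of the barrier at ωB97M-V/def2-TZVP; on a next step of the class allow for as much. Held against this step: the sum, 17.5 kcal/mol, lies 0.8 kcal/mol from the barrier at ωB97M-V/def2-TZVP, 18.3 kcal/mol: inside the allowance.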